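`C/[CH:4]=[CH:2]/C(=[OH+])/[CH:3]=[CH:1]/F`

Note to self, groups at the reacting carbons: C4 carries a methyl group and one hydrogen, C1 carries a fluorine and one hydrogen, and C2 and C3 each carry one hydrogen and flank the central carbon, the one bearing oxygen. The step as drawn: `C/[CH:4]=[CH:2]/C(=[OH+])/[CH:3]=[CH:1]/F>>C[C@H:4]1[CH+:2]C(O)=[CH:3][C@@H:1]1F`. As drawn, from left to right, this step is a Nazarov cyclisation.

Now the reactant in words. It is an open chain of five carbons, in the order C4, C2, central carbon, C3, C1, with the methyl group attached at C4 and the fluorine at C1. The central carbon has no label of its own. It has a double bond to an oxygen that carries one hydrogen, and the formal positive charge is drawn on that oxygen, which makes this a protonated ketone. Each side of the central carbon has a carbon-carbon double bond, C4-C2 on one side and C3-C1 on the other. Both are drawn trans: the methyl group stands across C4-C2 from the central carbon, and the fluorine stands across C3-C1 from it. C4 and C1 are the two chain ends that react, and the reactant has no bond between them.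

Five bonds change. C4-C1 forms, C4-C2 drops to a single bond, C3-C1 drops to a single bond, the carbon-oxygen bond drops to a single bond, and the bond from the central carbon to C3 rises to a double bond.

The product `C[C@H:4]1[CH+:2]C(O)=[CH:3][C@@H:1]1F` is a five-membered ring of carbons. The new bond C4-C1 closes it. C4 and C1 are now stereocentres, each drawn with a defined configuration, and they keep the methyl group and the fluorine. C2 now bears the formal positive charge. The oxygen is a hydroxyl group on the central carbon, which has a new double bond to C3.

Electronic energies in the gas phase, barriers from the reactant at its lowest located minimum; both levels on geometries from B3LYP-D3(BJ)/def2-SVP. From M06-2X/def2-TZVP to ωB97M-V/def2-TZVP this step's barrier goes from 24.9 kcal/mol to 23.8 kcal/mol: by -1.1 kcal/mol. Over 133 steps of the class, computed alike, that change has a median of -0.7 kcal/mol; its middle eight tenths run from -1.4 kcal/mol to -0.2 kcal/mol: this step lies inside that span. In eight of ten or more of these steps the class's median, added to the barrier at M06-2X/def2-TZVP, gave the barrier at ωB97M-V/def2-TZVP to within 0.7 kcal/mol: on a next step of the class computed alike allow for that much. On this step itself 24.9 kcal/mol with the median added gives 24.2 kcal/mol, 0.4 kcal/mol from the 23.8 kcal/mol at ωB97M-V/def2-TZVP: within that allowance; taken as it is, the barrier at M06-2X/def2-TZVP misses that at ωB97M-V/def2-TZVP by 1.1 kcal/mol; this step is itself among the 133 steps counted.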